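`C[N-:7][N+:4]#[C:5]C(F)(F)F.[CH:9]#[CH:8]`

The ring of atoms in which the bonds change has five members, N7, N4, C5, C9 and C8, and it is assembled from two molecules: `C[N-:7][N+:4]#[C:5]C(F)(F)F.[CH:9]#[CH:8]>>C[n:7]1[n:4][c:5](C(F)(F)F)[cH:9][cH:8]1`. The step drawn here, read from left to right, is a 1,3-dipolar cycloaddition of a nitrile imine to an alkyne.

The nitrile imine on the left side is a chain of three reacting atoms, N7, N4 and C5, drawn with a negative formal charge on N7, a positive formal charge on N4 and a triple bond from N4 to C5. At the two ends of that chain sit the substituents: a methyl group on N7 and a trifluoromethyl group on C5. The second molecule is ethyne, whose carbons C8 and C9 share a triple bond and carry one hydrogen each. The two carbons of ethyne are alike as drawn, so the labels C8 and C9 mark no difference between them on the left side. The right side holds a single molecule, a pyrazole: a five-membered ring with the adjacent nitrogens N7 and N4. Two bonds form: C5-C9 joins one end of the chain to one carbon of ethyne, and N7-C8 joins the other end to the other carbon. In a drawing with localised bonds, C5-N4 drops to a double bond, and C9-C8 drops to a double bond as well. The product carries no formal charges.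

For both reaction energies the reactant side's energy is taken off the product side's: a difference between the separate, relaxed molecules of the two sides; throughout this class two molecules become one; geometries, harmonic frequencies and energies are all computed at B3LYP-D3(BJ)/def2-SVP in the gas phase. A correction of +6.4 kcal/mol leads from this step's reaction energy of -119.0 kcal/mol in electronic energy to -112.6 kcal/mol with zero-point energy. The correction is a change in zero-point energy, the energy that every vibration keeps even at absolute zero: two molecules end as one, so free motion has turned into further vibrations, and the product side holds more zero-point energy. Across all classes, over 22,029 computed steps in which two molecules become one (none larger than 28 non-hydrogen atoms), around a median of +4.5 kcal/mol, four in five of the corrections lie from +3.4 kcal/mol to +5.6 kcal/mol; for a step whose class is not counted, that gives: electronic reaction energy plus 4.5 kcal/mol, margin 1.1 kcal/mol. That margin comes from the classes counted, most of them cycloadditions, and holds less often outside them. Among 384 counted steps of this class the median correction is +5.8 kcal/mol; +5.3 kcal/mol to +7.0 kcal/mol holds four in five; this step's own correction lies inside that range. On a further step of the class the estimate of the reaction energy with zero-point energy is its electronic reaction energy plus 5.8 kcal/mol, give or take 1.2 kcal/mol (how far that range reaches from its median); both margins are on the correction between the two kinds of energy, neither on the level's own error. Worked on this step, the rule by the count of molecules gives -114.5 kcal/mol; computed: -112.6 kcal/mol; 1.9 kcal/mol apart, outside the count's margin of 1.1 kcal/mol. Worked with the class's median, -119.0 kcal/mol plus 5.8 kcal/mol comes to -113.2 kcal/mol, 0.6 kcal/mol from the computed -112.6 kcal/mol, inside the class's margin of 1.2 kcal/mol; on this step the class's rule is the closer of the two.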